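The first thought on seeing the two structures would concern what leaves and what stays behind. The step is drawn as `N#C[C:4]1=[C:1](C#N)[C@H:7]2[CH2:8][CH2:2][C@@H:6]1[CH:5]=[C:10]2c1ccccc1F>>N#C[c:4]1[c:1](C#N)[cH:7][c:10](-c2ccccc2F)[cH:5][cH:6]1.[CH2:8]=[CH2:2]`. As drawn, from left to right, this step is a retro-Diels-Alder loss of an alkene from a bicyclooctadiene to an arene. In the reactant, C6 and C7 are the bridgeheads, and the two-carbon bridge C2-C8 joins them through the single bonds C6-C2 and C7-C8. The ring carries two drawn double bonds, C1-C4 and C5-C10. Each of C4 and C1 bears a cyano group, and C10 bears the fluorophenyl group. The two bonds C6-C2 and C7-C8 break, C2-C8 rises to a double bond in ethylene, and the remaining ring becomes the arene.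

The forecaster reasoned that both bridge bonds must stretch well past bonding distance before the new arene is felt. It argued that the developing ring system and its conjugating groups would bring the barrier down. The cyano groups should accept electron density, and the fluorophenyl group should conjugate with the forming ring. C7 lies between C10, with its aryl group, and C1, with its cyano group. C6 lies between C4, with its cyano group, and the unsubstituted C5. The forecaster inferred that C7-C8 would stretch beyond C6-C2. It judged that the energy released should pull the saddle point toward the reactant. The forecaster concluded that the stretch demanded of the bridge bonds would make the transition state central.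

For the energies, barriers are counted from the minimum at the reactant end of the path; unless something else is named they are given in electronic energy, in the gas phase, at PBE0-D3(BJ)/def2-SVP//B3LYP-D3(BJ)/def2-SVP. The calculation gives a 37.2 kcal/mol barrier in electronic energy above the minimum at the reactant end of the path at PBE0-D3(BJ)/def2-SVP//B3LYP-D3(BJ)/def2-SVP in the gas phase. The blind forecast of 33.0 kcal/mol for the barrier in electronic energy above the minimum at the reactant end of the path at PBE0-D3(BJ)/def2-SVP//B3LYP-D3(BJ)/def2-SVP in the gas phase was 4.2 kcal/mol too low. The step as a whole carries a reaction energy of 10.5 kcal/mol in electronic energy between the minima at the two ends of the path at PBE0-D3(BJ)/def2-SVP//B3LYP-D3(BJ)/def2-SVP in the gas phase. The forecaster's guess that energy would be released does not hold at this level: between those minima the step is uphill.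

The geometry starts from C7-C8 measuring 1.57 Å at the reactant end of the path and C6-C2 measuring 1.57 Å. One bridge bond then appears as C7-C8 measuring 2.10 Å at the transition state. The forecast of 2.30 Å for C7-C8 was 0.20 Å too long. Its partner in the bridge appears as C6-C2 measuring 2.13 Å. The forecast of 2.22 Å for C6-C2 was 0.09 Å too long, which counts as a hit.

For the bonding, the charges are IAO charges and the bond orders are of Wiberg's kind, in the IAO basis, at B3LYP-D3(BJ)/def2-SVP. The bond order of C7-C8 at the transition state, 0.47, and that of C6-C2, 0.44, are about the same. Around the ring, the computed structure has C7-C1 with a bond order of 1.18 at the transition state, C7-C10 with a bond order of 1.17 and C4-C6 with a bond order of 1.18. The same ring also holds C6-C5 with a bond order of 1.22. The pair drawn double on the left of the arrow shows C1-C4 with a bond order of 1.46 and C5-C10 with a bond order of 1.59. The departing pair of carbons shows C2-C8 with a bond order of 1.44. One departing carbon carries a charge of -0.23 e on C2 at the reactant end of the path, beside a charge of -0.26 e on C2 at the transition state. Its partner carries a charge of -0.23 e on C8 at the reactant end of the path, beside a charge of -0.26 e on C8 at the transition state.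

The path has a single stage, and along the path C6-C2 and C7-C8 change together. C7-C8 has made 51% of its change in bond order at the transition state, and C6-C2 has made 53% of its change in bond order. At the transition state, C6-C2 and C7-C8 are about equally far along. The optimised structure has a synchronicity of 0.98 at the transition state. The blind forecast that the transition state would be central holds: the saddle point is central. PBE0-D3(BJ)/def2-SVP puts this step's reaction energy too high: on the same geometries ωB97M-V/def2-TZVP gives +3.1 kcal/mol.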